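The reaction as drawn is `n1nc(nn1Cc1cnncc1)-c1ccc(S(=O)(=O)N[CH2:1]CO)cc1.C1(c2ccccc2C([N:5]1[O:7])=O)=O>>C(n1nnc(-c2ccc(cc2)S(=O)(N[CH:1]CO)=O)n1)c1cnncc1.[N:5]1([OH:7])C(=O)c2c(C1=O)cccc2`. In kind, the step is a hydrogen atom transfer to the phthalimide N-oxyl radical. In the substrate, C1 is a methylene carbon that bears H1 and is bonded to the sulfonamide nitrogen and to the carbon of the hydroxymethyl group. The sulfonyl group is attached to a benzene ring. That ring also carries a five-membered ring of one carbon and four nitrogen atoms, which is linked through a methylene group to a six-membered ring with two adjacent nitrogen atoms. In the phthalimide oxyl, O7 is bonded to N5, the nitrogen between the two carbonyl groups of a five-membered ring. The C1-H1 bond breaks and the H1-O7 bond forms.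

The forecaster was shown the drawings, the bonds that change, the method and the questions, and no number. It reasoned that the new radical at C1 would gain some help from the nitrogen lone pair. It expected the sulfonyl group to hold that lone pair back and the hydroxymethyl group to add little. The forecaster judged that the C1-H1 bond should be somewhat stronger than the new oxygen-hydrogen bond. O7 should be electrophilic and the sulfonyl-deactivated carbon a poor polar match for it, so charge transfer should give the transition state only limited help. The forecaster argued against a very low barrier. It expected the transition state to be a little late, with H1 near the midpoint but closer to O7. The forecaster reasoned that a forming bond to a lighter and more electronegative atom should be the shorter of the two at such a point, but it was mistaken to call oxygen lighter, since oxygen is heavier than carbon, though smaller.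

The energies need a convention. Gas-phase electronic energy is meant, measured from the partners' complex. Behind both energies and geometries stands a neural network potential named OrbMol v2. The potential mimics ωB97M-V/def2-TZVPD. A small network trained on similar steps at the potential's target DFT level corrected each electronic energy.

The first question is the height of the step. This step has a barrier that comes to 27.4 kcal/mol. The blind guess of 15.0 kcal/mol for the barrier came out 12.4 kcal/mol too low. The balance of the step is a 13.7 kcal/mol reaction energy between the path's two minima, with the products together as one complex. Just one starting conformer and arrangement of the partners was followed.

Now the geometry. The bond between N5 and O7 shows an N5-O7 length of 1.25 Å at the path's reactant end, an N5-O7 distance of 1.32 Å at the saddle point and an N5-O7 distance of 1.36 Å at the path's product end. The bond that breaks comes next. Here the calculation gives C1-H1 measuring 1.09 Å at the reactant end and a C1-H1 distance of 1.35 Å in the transition structure. The guess of 1.32 Å for C1-H1 lay 0.03 Å too short. The bond that forms remains. The optimised structures give H1-O7 at 0.98 Å at the path's product end and an H1-O7 distance of 1.20 Å at the transition state. The guess of 1.20 Å for H1-O7 was right to the printed digit. Electronic energies include no zero-point energy, while a hydrogen moves in this step. Not drawn is a hydrogen bond at the end, from a hydrogen on nitrogen that stays on its atom to a carbonyl oxygen (two bonds from N5).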